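Let us start at the reactant end, where every bond still stands as drawn. You have two partners. One is the thiolate `CC[S-]`, an ethyl group on a sulfur that carries the formal negative charge; with its label it is `CC[S-:5]`. The other is `FCc1ccccc1`, a benzene ring bearing a methylene group, and that methylene carbon holds a fluorine; with labels, `c1ccc([CH2:4][F:7])cc1`. Look at the products: `CC[S:5][CH2:4]c1ccccc1` and `[F-:7]`. What has to happen between the two ends? Read it off the drawings. S5-C4 forms, and C4-F7 breaks. The negative charge that began on S5 ends on F7. The ethyl group, the ring and the two hydrogens on C4 keep all their bonds as drawn. The whole event is `CC[S-:5].c1ccc([CH2:4][F:7])cc1>>CC[S:5][CH2:4]c1ccccc1.[F-:7]`.

So you have two bonds at one carbon, and several open questions. Does the path run through an intermediate? Where on the path does the transition state lie? How high is it? And how do the two bonds stand at the points along the way?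

We need two conventions to read what comes. For the energies, energies are given in electronic energy at B3LYP-D3(BJ)/ma-def2-SVP (with p functions on hydrogen) in a conductor-like polarizable continuum model of acetonitrile, unless something else is named, and a barrier is counted from the complex of the two partners; the geometries were optimised in that medium too. And for the bonds, by bond order is meant the Wiberg bond order in the IAO basis, by charge the IAO charge.

Take the shape of the path to begin with: the path runs in one stage. That leaves one saddle point to find, and you can walk toward it from the reactant side.

Stop on the way up and look at C4 and its two neighbours, the sulfur on one side and the fluorine on the other. How long is each contact, and what bond order goes with it? In the calculation, at 25% of the stretch of the path in which the bonds change the electronic energy at B3LYP-D3(BJ)/ma-def2-SVP (with p functions on hydrogen) in a conductor-like polarizable continuum model of acetonitrile is 12.6 kcal/mol above the complex of the two partners, with S5-C4 at 2.78 Å (bond order 0.18), C4-F7 at 1.70 Å (0.56). Keep both pairs of values in view; you will want them again.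

Where does each bond reach the midpoint of its own change? For the sulfur contact, S5-C4 is half changed at 50% of the stretch of the path in which the bonds change. For the fluorine contact, C4-F7 is half changed at 37% of that stretch.

And the top of the hill? Here the transition state comes at 41% of that stretch, and judged by how far the bond changes have come, the transition state is central.

Now cross over to the product side and stop once again. Look at the same three atoms, S5, C4 and F7, and ask the same things: the two distances, the two bond orders, and the energy. On this side, at 76% of the stretch of the path in which the bonds change the electronic energy at B3LYP-D3(BJ)/ma-def2-SVP (with p functions on hydrogen) in a conductor-like polarizable continuum model of acetonitrile is 5.9 kcal/mol above the complex of the two partners, with S5-C4 at 2.26 Å (bond order 0.75), C4-F7 at 2.32 Å (0.08). Set these values next to those of the stop on the way up and read the differences for yourself, bond by bond.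

One question is left: how high is the saddle point? Along the path we have just walked, the optimised structures yield a barrier of 15.6 kcal/mol in electronic energy above the complex of the two partners at B3LYP-D3(BJ)/ma-def2-SVP (with p functions on hydrogen) in a conductor-like polarizable continuum model of acetonitrile. Is that the only estimate you have? There is a second one, taken on the same geometries, and it comes out as a barrier of 23.1 kcal/mol in electronic energy above the complex of the two partners at ωB97M-V/def2-TZVP//B3LYP-D3(BJ)/ma-def2-SVP (with p functions on hydrogen) in a conductor-like polarizable continuum model of acetonitrile.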